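Take the reaction as drawn, `C[C@@:2]1([C:5](=O)c2c(F)c(F)c(F)c(F)c2F)[CH:7]=[CH:3][CH:6]=[CH:9]1>>C[C:2]1=[CH:9][CH:6]=[CH:3][C@H:7]1[C:5](=O)c1c(F)c(F)c(F)c(F)c1F`, and begin with the groups at the reacting atoms. What sits on C2? Four neighbours: a methyl group, the carbonyl carbon C5, and the two ring carbons C7 and C9. C2 carries no hydrogen, and it is the one saturated carbon of its ring. C5 bears the carbonyl oxygen and a benzene ring with five fluorine atoms, one on each free position of that ring. Next to C2 lie C7 and C9, and each of these holds one hydrogen, as do C3 and C6. The ring around C2 has five carbons, in the order C2, C7, C3, C6, C9, with C7-C3 and C6-C9 drawn as double bonds and C3-C6 as a single bond between them.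

The step drawn here, read from left to right, is a [1,5]-sigmatropic shift of an acyl group around a cyclopentadiene ring.

What changes, then? Six bonds change, and you can read each of them from the labels. One bond breaks and one forms: C5-C2 breaks, and C5-C7 forms. Now go around the ring. C7-C3 drops to a single bond, C3-C6 rises to a double bond, C6-C9 drops to a single bond, and C2-C9 rises to a double bond.

And what is new in the product? C7 now bears the acyl group beside its hydrogen, which gives it four different neighbours, and C2 is now a carbon of a double bond that holds the methyl group. C5 keeps its oxygen and its fluorinated ring.

In this class one molecule passes through the saddle point; level, geometries and harmonic frequencies: B3LYP-D3(BJ)/def2-SVP, gas phase; both barriers count from the reactant at its lowest located minimum. Zero-point energy is what a molecule's vibrations keep at absolute zero; a barrier takes in its change from starting point to saddle point. 18.1 kcal/mol in electronic energy, 17.1 kcal/mol with zero-point energy: a correction of -1.0 kcal/mol. Four in five of 145 counted reactions of the class show a correction from -1.5 kcal/mol to -0.8 kcal/mol, median -1.0 kcal/mol. A margin of 0.5 kcal/mol around the electronic barrier less 1.0 kcal/mol took in at least four in five of these reactions: keep it for a further reaction. For this reaction the median correction gives 17.1 kcal/mol, the computed barrier 17.1 kcal/mol: a gap of 0.0 kcal/mol, inside the margin.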